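In this case, the groups on the reacting atoms can be read directly from the drawing. The nitrone `[CH2:8]=[N+:5]([O-:3])c1ccccc1` has a phenyl group on N5, a formal positive charge on that nitrogen, a formal negative charge on O3, and two hydrogens on its methylene end, C8. The alkyne `C[C:7]#[C:1]Br` has bromine on C1 and a methyl group on C7, the two carbons of its triple bond. The reaction as drawn is `c1ccc([N+:5](=[CH2:8])[O-:3])cc1.C[C:7]#[C:1]Br>>C[C:7]1=[C:1](Br)[CH2:8][N:5](c2ccccc2)[O:3]1`.

As drawn, from left to right, this step is a 1,3-dipolar cycloaddition of a nitrone to an alkyne.

The product, `C[C:7]1=[C:1](Br)[CH2:8][N:5](c2ccccc2)[O:3]1`, is a neutral molecule with a five-membered ring of O3, N5, C8, C1 and C7. Two bonds are new on the product side: C8-C1, which joins the methylene end to the bromine-bearing carbon, and O3-C7, which joins the oxygen to the methyl-bearing carbon. No pair of atoms bonded on the reactant side comes apart. C8-N5 drops to a single bond, and the formal charges on N5 and O3 are gone. N5 has three single bonds in the product, to the phenyl ring, C8 and O3. C1-C7, a triple bond in the alkyne, is a double bond in the product.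

Each reaction energy is taken between the separate, relaxed molecules of the two sides; one set of geometries, optimised at B3LYP-D3(BJ)/def2-SVP, serves both levels; the energies are electronic, in the gas phase. For this step the calculation gives a reaction energy of -52.6 kcal/mol at B3LYP/def2-SVP and of -59.1 kcal/mol at B3LYP-D3(BJ)/def2-SVP; the shift is -6.5 kcal/mol. Among the 416 steps counted for this class, the shift has a median of -6.9 kcal/mol, eight of ten from -8.7 kcal/mol to -5.4 kcal/mol; among those counted, this step lies inside that span. On a further step of the class, the class's rule gives its reaction energy at B3LYP-D3(BJ)/def2-SVP as the one at B3LYP/def2-SVP less 6.9 kcal/mol; the margin is 1.8 kcal/mol (how far the span above reaches from its median); it is the shift's spread that the margin measures: how near either level comes to the true value is another matter. On this step: -52.6 kcal/mol less 6.9 kcal/mol gives -59.5 kcal/mol, where B3LYP-D3(BJ)/def2-SVP gives -59.1 kcal/mol, a gap of 0.4 kcal/mol, inside the margin.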